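In `C/[CH:9]=[C:2](/N)[NH:5][C:1](=O)O>>[H]/[N:5]=[C:2](\N)[C@@H:9](C)[C:1](=O)O`, C1-C9 has to form and N5-C1 has to break. A class means here the same pattern of bonds that form, break or change their order, between the same elements; its members are steps of two public data sets, computed anew.

What does the reactant carry at these atoms? It is an open chain. C9 bears a methyl group and one hydrogen and is joined by a double bond to C2. C2 bears an amino group and N5. N5 bears one hydrogen and C1. C1 is the carbon of a carboxylic acid group, with one doubly bonded oxygen and one hydroxyl group.

Which bonds change their order? N5-C2 rises to a double bond. C2-C9 drops to a single bond.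

What do the reacting atoms form at the saddle point? C1, N5, C2 and C9 are the reacting atoms, and at the transition state they form a ring of four atoms. The sides of that ring are the four bonds named so far: C1-C9, N5-C1, N5-C2 and C2-C9.

What stays as it is? The methyl group and the hydrogen on C9, the amino group on C2, the hydrogen on N5 and the two oxygens on C1 keep their bonds through the step. No atom leaves the molecule, and reactant and product are isomers.

What is new in `[H]/[N:5]=[C:2](\N)[C@@H:9](C)[C:1](=O)O`? C9 now bears C1 as a fourth neighbour, along with the methyl group, one hydrogen and C2, and it is drawn as a stereocentre. C1 now bears its two oxygens and C9, as the carbon of a carboxylic acid group on C9. N5 now bears one hydrogen and its double bond to C2. C2 bears the amino group, that double bond and its single bond to C9.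

Barriers from the minimum at the reactant end of the path, in electronic energy, in the gas phase, on geometries optimised at B3LYP-D3(BJ)/def2-SVP. From M06-2X/def2-TZVP to ωB97M-V/def2-TZVP this step's barrier goes from 57.7 kcal/mol to 56.0 kcal/mol: by -1.7 kcal/mol. Over 196 steps of the class, computed alike, that change has a median of -1.6 kcal/mol; its middle eight tenths run from -2.2 kcal/mol to 0.0 kcal/mol: this step lies inside that span. The barrier at M06-2X/def2-TZVP with the class's median added came within 1.6 kcal/mol of the barrier at ωB97M-V/def2-TZVP in eight of ten or more of these steps: allow for as much on a next step of the class. This step's own sum, 56.1 kcal/mol, misses its barrier at ωB97M-V/def2-TZVP by 0.1 kcal/mol: within the allowance; taken as it is, the barrier at M06-2X/def2-TZVP misses that at ωB97M-V/def2-TZVP by 1.7 kcal/mol; this step is one of the 196 steps counted.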